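What happens at each atom of the four-membered ring when this beta-lactam comes apart, and how high is the barrier?

Start with the groups on and next to the reacting atoms, in the reaction as drawn: `C[N:9]1[CH2:4][C@:2](C)(c2cccc(C#N)c2)[C:8]1=O>>C[N:9]=[C:8]=O.C[C:2](c1cccc(C#N)c1)=[CH2:4]`. The ring holds four atoms, N9, C4, C2 and C8, joined in that sequence and closed by the N9-C8 bond. N9 bears a methyl group. C4 is a methylene carbon with two hydrogens. C2 is a quaternary stereocentre: it bears a methyl group and an aryl ring, and that aryl ring carries a cyano group meta to C2. C8 is the carbonyl carbon, with its oxygen doubly bonded.

The step drawn here, read from left to right, is a [2+2] cycloreversion of a beta-lactam to an alkene and an isocyanate.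

Two ring bonds break, and they lie opposite each other in the ring: C2-C8, between the quaternary carbon and the carbonyl carbon, and C4-N9, between the methylene carbon and the nitrogen. One molecule gives two. The first product, `C[N:9]=[C:8]=O`, is the isocyanate: N9-C8 rises to a double bond, and C8 now bears two double bonds, one to N9 and one to oxygen. The second product, `[CH2:4]=[C:2](C)c1cccc(C#N)c1`, is the alkene: C2-C4 rises to a double bond, C4 is now a terminal methylene end, and C2 is no longer a stereocentre.

The class here is one where one molecule passes through the saddle point; the barriers stand above the reactant at its lowest located minimum, and B3LYP-D3(BJ)/def2-SVP, gas phase, supplied energies, geometries and harmonic frequencies. At absolute zero the vibrations still hold energy, the zero-point energy; its change up to the saddle point corrects the electronic barrier. On this step a correction of -2.9 kcal/mol links the electronic barrier, 57.1 kcal/mol, to the barrier with zero-point energy, 54.2 kcal/mol. A median correction of -3.3 kcal/mol comes from 46 counted steps of the class; the range -3.5 kcal/mol to -2.5 kcal/mol covers four of five; the step told here lies inside that range. On a further step of the class take 3.3 kcal/mol off the electronic barrier and keep a margin of 0.8 kcal/mol: that held in at least four of five counted steps. For this step the median correction gives 53.8 kcal/mol, the computed barrier 54.2 kcal/mol: a gap of 0.4 kcal/mol, inside the margin.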